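In the reaction `C1c2nc(Nc3ccc(cc3)OC)nc(Oc3cc(NC(/[CH:3]=[CH:1]/C(C)C)=O)ccc3)c2CSC1.C1[CH:9]=[CH:8][CH:5]=[CH:6]1>>c1(NC(=O)[C@@H:3]2[C@@H:1](C(C)C)[C@@H:9]3[CH:8]=[CH:5][C@H:6]2C3)cc(ccc1)Oc1c2c(CCSC2)nc(n1)Nc1ccc(OC)cc1`, the alkene carbon C3 of the substrate carries the amide carbonyl group and C1 carries the isopropyl group; each of these carbons also bears one hydrogen. The amide nitrogen is bonded to an aryl ring, which is joined through oxygen to a fused pyrimidine ring system. In the cyclopentadiene, C9 and C6 are the outer carbons of the diene and are linked through the ring's methylene carbon, while C8 and C5 are its inner carbons. The new bonds are C1-C9 and C3-C6. C3-C1, C9-C8 and C5-C6 each drop to a single bond, and C8-C5 rises to a double bond.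

This is a Diels-Alder reaction.

The charges and the Wiberg bond orders are those of GFN2-xTB.

C3 and C1 bear different groups, and this raises a question: which of the two new bonds has come further at the transition state, C1-C9 or C3-C6? C1-C9 at the transition state, 2.08 Å, is shorter than C3-C6, 2.36 Å. The same structure has a C1-C9 bond order of 0.41 at the transition state and a C3-C6 bond order of 0.25.

What has become of the bonds of the diene and the alkene in this structure? The bonds drawn double in the reactants carry a C3-C1 bond order of 1.44, a C9-C8 bond order of 1.42 and a C5-C6 bond order of 1.51. The bond drawn single between the two double bonds of the cyclopentadiene comes out with a C8-C5 bond order of 1.39.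

Which partner gives up electrons? The cyclopentadiene has given up electron density at the transition state. On the other side, the substrate has taken up electron density at the saddle point.

How high is the barrier, and where does the step end?

Behind the structures and energies stands OrbMol v2 (a neural network potential). The potential was trained to match ωB97M-V/def2-TZVPD. A small network taught on similar steps at the potential's target DFT level corrected geometries and energies alike. The scale is gas-phase electronic energy, from the complex of both partners. The calculation returns a barrier of 23.6 kcal/mol. For the step as a whole, it finds an energy change of -21.6 kcal/mol between the minima at either end. The start is one located arrangement of the partners, in one conformer, which need not be the lowest. The carbonyl group on the alkene lies under the diene (endo), and the other approach is not told here.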